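On seeing `N[c:3]1[cH:8][n:4][n:1][nH]1` and `N[C@@:3]12[CH:8]=[N:4][N:1]1N2`, the forecaster thought of a five-membered ring that would have to give up its delocalized electrons. The drawn structures show what has to happen. C3 carries the amino group and is joined to the ring nitrogen that bears a hydrogen, and that nitrogen is joined to N1. C3-N1 forms, so a three-membered ring closes across the old ring. Its partner, sharing the C3-N1 edge, is a four-membered ring made of C3, N1, N4 and C8. As drawn, no bond breaks.

What would this trade cost? The forecaster reasoned that the delocalization would be lost while two fused small rings were built in a single motion. It reasoned that the amino group on C3 could not make up for that loss. A very costly climb was therefore expected.

Where on the path would the saddle point lie? The forecaster judged that the product should lie high above the reactant. The forecaster concluded that the transition state would be late.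

How long would the new bond be at that point? The forecaster argued that a saddle point close to the product should have a new bond close to its final length.

Now the calculation. On the course of the reaction, the path runs in one stage. At the saddle point the reacting atoms C3 and N1 form a ring of three atoms with the bridging nitrogen, and the calculation gives a C3-N1 distance of 1.90 Å at the transition state. The end value for comparison is a C3-N1 distance of 1.51 Å at the product end of the path.

How much bonding is there at that distance? A word on definitions is needed: the bond orders are of Wiberg's kind, in the IAO basis and the charges are IAO charges. The calculation gives a bond order of 0.42 for C3-N1 at the transition state, and C3-N1 has covered 41% of the way to its product bond order. Around the four-membered ring it gives a bond order of 0.94 for C3-C8, a bond order of 1.83 for C8-N4 and a bond order of 1.09 for N4-N1.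

What do the charges on the two joining atoms do? At the start the calculation finds a charge of 0.16 e on C3 at the reactant end of the path and a charge of -0.13 e on N1. At the saddle point it finds a charge of 0.32 e on C3 at the transition state and a charge of -0.32 e on N1.

How high is the climb? The convention comes in here: what follows is electronic energy at B3LYP-D3(BJ)/def2-SVP in the gas phase wherever nothing else is named, with each barrier counted from the minimum at the reactant end of the path. The calculation gives a 93.6 kcal/mol barrier in electronic energy above the minimum at the reactant end of the path at B3LYP-D3(BJ)/def2-SVP in the gas phase. For the whole step it gives a reaction energy of 79.3 kcal/mol in electronic energy between the minima at the two ends of the path at B3LYP-D3(BJ)/def2-SVP in the gas phase. With the other two functionals set beside it, the same saddle point gives a barrier in electronic energy above the minimum at the reactant end of the path in the gas phase of 92.0 kcal/mol at M06-2X/def2-TZVP, 89.8 kcal/mol at ωB97M-V/def2-TZVP and 93.6 kcal/mol at B3LYP-D3(BJ)/def2-SVP.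

The guesses can now be taken one by one. On the height: the blind forecast of 70.0 kcal/mol for the barrier in electronic energy above the minimum at the reactant end of the path at B3LYP-D3(BJ)/def2-SVP in the gas phase came out 23.6 kcal/mol too low.

On the place of the saddle point along the path: the blind forecast that the transition state would be late does not hold: the saddle point is central.

On the new bond: the blind forecast of 1.75 Å for C3-N1 at the transition state came out 0.15 Å too short, which counts as a hit.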